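`CC[n:6]1[n:3][c:5](-c2ccc(C(C)=O)cc2)[o:1][c:7]1=O`

The bonds to break are C5-O1 and N6-C7, and none has to be made between atoms that start unbonded: `CC[n:6]1[n:3][c:5](-c2ccc(C(C)=O)cc2)[o:1][c:7]1=O>>CC[N-:6][N+:3]#[C:5]c1ccc(C(C)=O)cc1.O=[C:7]=[O:1]`. As drawn, from left to right, this step is a loss of carbon dioxide from a 1,3,4-oxadiazol-2(3H)-one to a nitrile imine. The reactant is built on a five-membered ring that runs N6, N3, C5, O1, C7 and back to N6. Written with localised bonds, this ring has a double bond between C5 and N3 and single bonds everywhere else. N6 bears an ethyl group, and N3 bears no substituent. C5 stands between N3 and O1 and carries a benzene ring with an acetyl group para to C5. C7 stands between O1 and N6 and carries a carbonyl oxygen outside the ring. C5-O1 joins the ring oxygen to the aryl-bearing carbon, and N6-C7 joins the ethyl-bearing nitrogen to the carbonyl carbon. These two bonds lie on either side of the unit made up of O1, C7 and the carbonyl oxygen, and this unit leaves as carbon dioxide, in which C7 bears two double bonds to oxygen, one of them C7-O1. The open-chain product is new in its triple bond C5-N3, with a positive formal charge on N3 and a negative formal charge on N6. Measured from the reactant at its lowest located minimum, the two barriers share one level, B3LYP-D3(BJ)/def2-SVP in the gas phase, which also gave geometries and harmonic frequencies; in this class one molecule passes through the saddle point. The energy that vibrations keep at absolute zero, the zero-point energy, differs between starting point and saddle point: that difference is added to the electronic barrier. This step's barrier is 54.7 kcal/mol in electronic energy and 51.6 kcal/mol with zero-point energy: a correction of -3.1 kcal/mol. 92 of this class's steps give a median correction of -3.3 kcal/mol; their middle four fifths span -3.6 kcal/mol to -3.0 kcal/mol; the step told here lies inside that range. For a further step of the class: its electronic barrier less 3.3 kcal/mol, margin 0.3 kcal/mol: enough in at least four of five counted steps. 54.7 kcal/mol less 3.3 kcal/mol leaves 51.4 kcal/mol; computed: 51.6 kcal/mol; the gap, 0.2 kcal/mol, lies inside the margin.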